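`Br/[CH:5]=[CH:9]/[CH:7]=[CH2:6].C[C:8]#[C:4]C#N>>C[C:8]1=[C:4](C#N)[CH2:6][CH:7]=[CH:9][C@@H:5]1Br`

`C/[CH:5]=[CH:9]/[CH:7]=[CH2:6].C[C:8]#[C:4]C#N>>C[C@@H:5]1[CH:9]=[CH:7][CH2:6][C:4](C#N)=[C:8]1C`

The two reactions drawn here belong to one class: read from left to right, each is a Diels-Alder reaction with an alkyne as the dienophile.

The single change between the two structures sits at C5: the bromo member has a bromine atom there, the methyl member a methyl group. In both members the diene is a chain of four carbons, C6, C7, C9 and C5, with double bonds C6-C7 and C9-C5. C6 is a methylene end, and the C9-C5 double bond is drawn trans. The partner is the same alkyne in both: C4 and C8 are joined by the triple bond, C4 carries a cyano group and C8 carries a methyl group. Two new bonds form, C6-C4 and C5-C8, and no bond breaks. C6-C7 drops to a single bond, C9-C5 drops to a single bond, C7-C9 rises to a double bond, and C4-C8 goes from triple to double. The changed group stands directly on C5, an atom that gains one of the two new bonds. Each product is a six-membered carbon ring with double bonds C4-C8 and C7-C9 and a methylene at C6. C5 carries one hydrogen and the bromine atom in the bromo member, one hydrogen and the methyl group in the methyl member.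

Two barriers that lie 1.0 kcal/mol or less apart count as too close to call; the numbers compared are barriers at B3LYP-D3(BJ)/def2-SVP in the gas phase; both kinds of energy rest on the geometries computed at B3LYP-D3(BJ)/def2-SVP, and the harmonic frequencies are computed there too; the zero of both barriers is the separated molecules; the zero-point-corrected energy is the electronic energy plus the zero-point energy of the harmonic vibrations.

In electronic energy, the bromo member has a barrier of 17.9 kcal/mol and the methyl member one of 18.7 kcal/mol; the gap, 0.8 kcal/mol, is too close to call.

The barriers in the zero-point-corrected energy are 19.2 kcal/mol for the bromo member and 20.3 kcal/mol for the methyl member: the bromo member has the lower barrier, by 1.1 kcal/mol.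

With the change of the kind of energy the bromo member's barrier moves by +1.3 kcal/mol and the methyl member's by +1.6 kcal/mol; the gap between the two, counted as the methyl member's barrier less the bromo member's, changes from +0.8 kcal/mol to +1.1 kcal/mol, by 0.3 kcal/mol.

Across 215 counted pairs of 239 reactions in this class, the median size of a barrier's move is 1.1 kcal/mol, that of a gap's move 0.1 kcal/mol; 0.2 kcal/mol or less is the move of eight gaps in ten; taken over the 138 pairs whose gap is called in electronic energy: the same order in the zero-point-corrected energy in 134, the other order in none, too close to call in 4; this pair is one of those counted.

Where a further pair of the class comes in, take the gap in electronic energy as the estimate of the gap in the zero-point-corrected energy, usually to within 0.2 kcal/mol; a barrier by itself moves by 1.1 kcal/mol in the median, at least twice as far as a gap (0.1 kcal/mol); the 0.2 kcal/mol comes from the spread of the gaps' moves and says nothing of the error of the harmonic treatment.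

The gap of this pair moves by 0.3 kcal/mol, which lies beyond the 0.2 kcal/mol that covers eight cases of ten; and an order that cannot be called in electronic energy is called in the zero-point-corrected energy: the lower barrier is the bromo member's.

How often such an estimate holds was counted on some computed cases of the class; for further cases it may hold less often.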